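`C[N@@+:1](c1cccnc1)([CH2:6][C:7]#[CH:2])[O-:4]`

The bonds to make and break here are C2-O4, which forms, and C6-N1, which breaks: `C[N@@+:1](c1cccnc1)([CH2:6][C:7]#[CH:2])[O-:4]>>C[N:1](c1cccnc1)[O:4][CH:2]=[C:7]=[CH2:6]`. As drawn, from left to right, this step is a [2,3] shift of propargylamine N-oxides to O-allenyl hydroxylamines. The starting material is a tertiary amine oxide. N1 carries four different groups: a methyl group, a pyridine ring bound through a ring carbon, O4, and the methylene carbon C6. N1 is drawn as a stereocentre and bears the formal positive charge, while O4, held by a single bond to N1, bears the formal negative charge. From C6 the chain runs to C7 and on to C2, with two hydrogens on C6 and one on C2, the terminal alkyne carbon. C2 and C7 share the triple bond. In the product, `[CH2:6]=[C:7]=[CH:2][O:4][N:1](C)c1cccnc1`, the new carbon-oxygen bond joins O4 to C2, and C7-C6 rises to a double bond. C2-C7 is now a double bond as well, which makes C2, C7 and C6 an allene. C2 bears O4 and its hydrogen, C6 is a terminal methylene, and N1 is neutral with three groups. B3LYP-D3(BJ)/def2-SVP, gas phase, for energies, geometries and harmonic frequencies alike; in this class one molecule passes through the saddle point, and both barriers count from the reactant at its lowest located minimum. The zero-point energy is the vibrational energy left at absolute zero; the saddle point's share less the starting point's is added to the electronic barrier. The electronic barrier of this step, 12.7 kcal/mol, becomes 10.9 kcal/mol with zero-point energy: the correction amounts to -1.8 kcal/mol. The class is counted over 36 steps: their median correction is -1.7 kcal/mol, and four in five of them fall between -1.8 kcal/mol and -1.6 kcal/mol; the step told here lies at the lower end of that range. Take 1.7 kcal/mol off a further step's electronic barrier to estimate its barrier with zero-point energy; of the class's counted steps at least four in five lay within the margin, 0.1 kcal/mol. Here: 11.0 kcal/mol with the median correction, 10.9 kcal/mol by the calculation: 0.1 kcal/mol apart, inside the margin. On the same geometries the more reliable ωB97M-V/def2-TZVP gives this step an electronic barrier of 22.7 kcal/mol.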